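I have to make two new bonds in `C/[C:8](C(=O)C(F)(F)F)=[S+:2]\[O-:9].c1coc(C[C:5]#[CH:6])n1>>C[C@@:8]1(C(=O)C(F)(F)F)[S:2][O:9][CH:6]=[C:5]1Cc1ncco1`: C8-C5 and O9-C6. No bond breaks in the drawing. C8-S2 drops to a single bond. C5-C6 drops to a double bond. Now I read the partners. C8 carries a methyl group and a carbonyl group with a trifluoromethyl group on it. S2 stands between C8 and O9. C5 carries the methylene that links to the other ring, and C6 is the terminal carbon with its hydrogen. So C8 joins the inner alkyne carbon and O9 joins the terminal one. I walk round the new ring of the product: C8, S2, O9, C6, C5. That makes five atoms. The step drawn here, read from left to right, is a 1,3-dipolar cycloaddition of a sulfine (a thiocarbonyl oxide) to an alkyne. This sulfine has two forms, and this step starts from the one with the larger group on carbon across from the oxygen; its barrier and reaction energy count from that form alone.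

The geometries come from B3LYP-D3(BJ)/def2-SVP: the saddle point and the minima on both sides were optimised there. Every other level is a single point on those geometries. At the saddle point the reacting atoms form a ring of five atoms, and the carbonyl group on C8 is s-trans to the C8-S2 bond. Two questions stay open for me. How high is the barrier at each level, and what reaction energy goes with it? By how much does each single point differ from the geometry's own level?

I fix my convention now: energies are given in electronic energy at B3LYP-D3(BJ)/def2-SVP in the gas phase and a barrier is counted from the separated molecules, unless something else is named. I begin at the level of the geometry, where the calculation gives an 11.7 kcal/mol barrier at B3LYP-D3(BJ)/def2-SVP in the gas phase, in electronic energy, above the separated molecules. Four single points come next. The first returns a 21.7 kcal/mol barrier at B3LYP-D3(BJ)/def2-TZVP//B3LYP-D3(BJ)/def2-SVP in the gas phase, in electronic energy, above the separated molecules. The second returns a 23.4 kcal/mol barrier at M06-2X/def2-TZVP//B3LYP-D3(BJ)/def2-SVP in the gas phase, in electronic energy, above the separated molecules. The third returns an 11.6 kcal/mol barrier at PBE0-D3(BJ)/def2-SVP//B3LYP-D3(BJ)/def2-SVP in the gas phase, in electronic energy, above the separated molecules. The fourth returns a 21.1 kcal/mol barrier at PBE0-D3(BJ)/def2-TZVP//B3LYP-D3(BJ)/def2-SVP in the gas phase, in electronic energy, above the separated molecules.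

Now the reaction energies, in the same order. I begin with a -63.8 kcal/mol reaction energy at B3LYP-D3(BJ)/def2-SVP in the gas phase, in electronic energy, between the separate, relaxed molecules of the two sides. The first single point returns a -44.9 kcal/mol reaction energy at B3LYP-D3(BJ)/def2-TZVP//B3LYP-D3(BJ)/def2-SVP in the gas phase, in electronic energy, between the separate, relaxed molecules of the two sides. The second returns a -52.6 kcal/mol reaction energy at M06-2X/def2-TZVP//B3LYP-D3(BJ)/def2-SVP in the gas phase, in electronic energy, between the separate, relaxed molecules of the two sides. The third returns a -70.9 kcal/mol reaction energy at PBE0-D3(BJ)/def2-SVP//B3LYP-D3(BJ)/def2-SVP in the gas phase, in electronic energy, between the separate, relaxed molecules of the two sides. The fourth returns a -53.2 kcal/mol reaction energy at PBE0-D3(BJ)/def2-TZVP//B3LYP-D3(BJ)/def2-SVP in the gas phase, in electronic energy, between the separate, relaxed molecules of the two sides.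

Now I set each barrier beside the one from the geometry's own level. I keep my order. To begin, with B3LYP-D3(BJ)/def2-SVP as the reference, B3LYP-D3(BJ)/def2-TZVP//B3LYP-D3(BJ)/def2-SVP gives a barrier, counted from the separated molecules, that is 10.0 kcal/mol higher, in electronic energy in the gas phase. Next, with B3LYP-D3(BJ)/def2-SVP as the reference, M06-2X/def2-TZVP//B3LYP-D3(BJ)/def2-SVP gives a barrier, counted from the separated molecules, that is 11.7 kcal/mol higher, in electronic energy in the gas phase. Then, with B3LYP-D3(BJ)/def2-SVP as the reference, PBE0-D3(BJ)/def2-SVP//B3LYP-D3(BJ)/def2-SVP moves the barrier, counted from the separated molecules, by no more than 0.1 kcal/mol, in electronic energy in the gas phase: the two values count as about the same. Last, with B3LYP-D3(BJ)/def2-SVP as the reference, PBE0-D3(BJ)/def2-TZVP//B3LYP-D3(BJ)/def2-SVP gives a barrier, counted from the separated molecules, that is 9.4 kcal/mol higher, in electronic energy in the gas phase.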